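In `[O:8]=[C:9](/[CH:5]=N\O)[NH:4]O` the carbonyl carbon C9, double-bonded to O8, is bonded to two further atoms, C5 and N4. C5 is the carbon of an oxime group: it bears one hydrogen and a double bond to a nitrogen that carries a hydroxyl group. N4 bears one hydrogen and a hydroxyl group of its own, and with C9 and O8 it makes up a hydroxamic acid group. The molecule is an open chain with no ring as drawn. The reaction as drawn is `O/N=[CH:5]\[C:9](=[O:8])[NH:4]O>>[O+:8]#[C-:9].O/N=[CH:5]\[NH:4]O`. Sorted by what happens to the bonds, this step stands with steps that start from one molecule, from a public data set, recomputed at one level, in which likewise a carbon-nitrogen bond forms, a carbon-carbon bond breaks, a carbon-nitrogen bond breaks and a carbon-oxygen double bond becomes a triple bond. In the steps of one class the same bonds change and the same ones share an atom; the members have at most 10 non-hydrogen atoms.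

Which atoms separate from the chain? C9 and O8 do, as one unit. Two bonds break, both of them at C9: C9-C5 breaks, and N4-C9 breaks. C9-O8 rises to a triple bond. The unit stands as carbon monoxide, `[C-:9]#[O+:8]`, with a formal positive charge on O8 and a formal negative charge on C9.

What joins the two atoms that C9 held? As drawn, C5 and N4 are linked through C9 alone. N4-C5 forms, the one new bond of the step. In `O/N=[CH:5]\[NH:4]O`, C5 now bears N4 where it bore C9, and N4 bears C5 where it bore C9.

What shape do the reacting atoms take at the saddle point? N4, C5 and C9 form a three-membered ring, and O8 lies outside it.

The two barriers told here count from the minimum at the reactant end of the path; in this class one molecule passes through the saddle point; all at B3LYP-D3(BJ)/def2-SVP, geometries and harmonic frequencies too, as an ideal gas at 298.15 K and 1 atm. Three terms lead from the electronic barrier to the free energy of activation: zero-point energy, thermal enthalpy, and minus the temperature times the entropy, each as a change. This step has an electronic barrier of 80.9 kcal/mol; in free energy it stands at 77.1 kcal/mol: a correction of -3.8 kcal/mol. One molecule keeps its translation and nearly all its rotation: the entropy term alone comes to -0.4 kcal/mol. Among 61 steps of this class the correction runs from -3.4 kcal/mol to -1.4 kcal/mol in four cases of five, with -2.4 kcal/mol as its median; the step told here lies under that range. A margin of 1.0 kcal/mol around the electronic barrier less 2.4 kcal/mol took in at least four in five of these steps: keep it for a further step. Applied here the rule yields 78.5 kcal/mol, the calculation 77.1 kcal/mol; that leaves 1.4 kcal/mol, which is outside the margin.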